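The bonds to make and break come straight off the drawing: `CC[C:3]#[N+:9][CH2-:7].C[C:2]#[C:4]C1CCC1>>CC[C:3]1=[N:9][CH2:7][C:4](C2CCC2)=[C:2]1C`. As drawn, from left to right, this step is a 1,3-dipolar cycloaddition of a nitrile ylide to an alkyne. Two bonds have to be made, and each joins the two molecules: C3-C2 forms at one end and C7-C4 forms at the other. No single bond has to be cut, and C2-C4 drops from a triple to a double bond. The nitrile ylide is a chain of three atoms: C3 carries an ethyl group and a triple bond to N9, N9 holds the formal plus charge, and C7 is a methylene end with the formal minus charge, joined to N9 by a single bond. The alkyne has no formal charges. Its C2 bears a methyl group and its C4 a cyclobutyl group, a four-membered carbon ring attached through one of its carbons. As drawn, the ethyl-bearing C3 bonds to the methyl-bearing C2, and the methylene C7 bonds to the cyclobutyl-bearing C4. The product is a neutral five-membered ring of C3, N9, C7, C4 and C2, with a double bond between C3 and N9 and the formal charges gone. Every structure stays as optimised in the gas phase; a solvent model changes the energy alone; each barrier stands above the separated molecules; the barriers told here are electronic energies, all at B3LYP-D3(BJ)/def2-SVP. The barrier of this step is 7.9 kcal/mol in the gas phase, 8.9 kcal/mol in a conductor-like polarizable continuum model of toluene; that makes a shift of +1.0 kcal/mol. Looking at all 305 counted steps of this class, the barrier shifts by a median of +1.0 kcal/mol, in eight of ten steps by +0.6 kcal/mol to +1.4 kcal/mol; this step is one of the counted; it lies within that span. When a further step of the class is taken up, the estimate of the barrier in the conductor-like model of toluene is the value in the gas phase plus 1.0 kcal/mol, plus or minus 0.4 kcal/mol, the farthest that the span runs from its median; the margin is on the shift alone, not on how true the continuum model is. For the step at hand, 7.9 kcal/mol plus 1.0 kcal/mol gives 8.9 kcal/mol, the very value computed in the conductor-like model of toluene, to the tenth; with nothing added the gap would be 1.0 kcal/mol.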